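In `O=C(C[CH2:7][N+:3]#[C-:8])C(F)(F)F>>O=C(C[CH2:7][C:8]#[N:3])C(F)(F)F`, the bond C7-C8 has to be made and the bond C7-N3 has to be broken. The step drawn here, read from left to right, is a rearrangement of an isocyanide to a nitrile.

The reactant is an open-chain ketone with no ring. Its carbonyl carbon carries a trifluoromethyl group on one side and a chain of two methylene groups on the other. C7 is the outer methylene carbon of that chain, and it bears two hydrogens, the neighbouring methylene carbon and N3. N3 is the atom through which the isocyanide group is attached to the chain. It bears a formal plus charge and is triply bonded to C8, the terminal carbon, which bears a formal minus charge and has N3 as its one bonded neighbour. The three reacting atoms are connected in the sequence C7, N3, C8. C7 is the carbon at both bonds that change: it gives up N3 and takes on C8. Its two hydrogens stay on it as drawn, and the other methylene group, the ketone and the trifluoromethyl group carry the same bonds in both structures.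

The new bond in the product is C7-C8. C8 now stands between C7 and N3 and bears no formal charge. N3 is now the terminal atom of a cyano group, also with no formal charge, and a triple bond joins it to C8 as in the reactant. The atoms are the same on both sides, so the two molecules are isomers, and both are neutral overall.

On geometries from B3LYP-D3(BJ)/def2-SVP throughout: electronic energies in the gas phase, with barriers from the reactant at its lowest located minimum. The barrier of this step: 44.0 kcal/mol at B3LYP/def2-SVP; 43.9 kcal/mol at B3LYP-D3(BJ)/def2-SVP; the move, -0.1 kcal/mol. Over 192 steps of the class, computed alike, that change has a median of +0.2 kcal/mol; its middle eight tenths run from -0.1 kcal/mol to +0.4 kcal/mol: this step lies at the lower edge of that span. The class's median move, +0.2 kcal/mol, is small: what counts on a next step of this class computed alike is the allowance: the barrier at B3LYP/def2-SVP with the median added came within 0.3 kcal/mol of the barrier at B3LYP-D3(BJ)/def2-SVP in eight of ten or more of these steps. Held against this step: the sum, 44.2 kcal/mol, lies 0.3 kcal/mol from the barrier at B3LYP-D3(BJ)/def2-SVP, 43.9 kcal/mol: inside the allowance.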